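How far does the barrier of this step differ from one level of theory to the next?

Let's start with the bonds in the drawn step, `C[S@:7]([CH2:2][C:1](c1ccc(C#N)cc1)=[CH2:4])=[O:6]>>C[S:7][O:6][CH2:4][C:1](c1ccc(C#N)cc1)=[CH2:2]`: C4-O6 forms and C2-S7 breaks. Read the two sides against each other and you see the rest of the change: C1-C2 rises to a double bond, C4-C1 drops to a single bond, and S7-O6 drops to a single bond. C1 carries the ring with the cyano group on both sides, and S7 keeps its methyl group. The step drawn here, read from left to right, is a [2,3]-sigmatropic rearrangement of an allylic sulfoxide or selenoxide (the Mislow-Evans type). At the saddle point the reacting atoms S7, O6, C4, C1 and C2 form a ring of five atoms. That saddle point and the minima on both sides were optimised at B3LYP-D3(BJ)/def2-SVP, and every other level here is a single point on those structures.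

Two questions are open. What does each other level do to the barrier? And what barrier stands at each one? Here the level is B3LYP-D3(BJ)/def2-SVP in the gas phase, energies are told in electronic energy and a barrier is measured from the reactant at its lowest located minimum, save where something else is named.

Take the shifts one at a time, and begin with a change of basis set alone: with B3LYP-D3(BJ)/def2-SVP as the reference, B3LYP-D3(BJ)/6-31G(d)//B3LYP-D3(BJ)/def2-SVP gives a barrier, counted from the reactant at its lowest located minimum, that is 1.9 kcal/mol higher, in electronic energy in the gas phase. Here is a second change of basis set on the same functional: with B3LYP-D3(BJ)/def2-SVP as the reference, B3LYP-D3(BJ)/def2-TZVP//B3LYP-D3(BJ)/def2-SVP gives a barrier, counted from the reactant at its lowest located minimum, that is 6.6 kcal/mol higher, in electronic energy in the gas phase. Now the functional changes while the basis set stays: with B3LYP-D3(BJ)/def2-SVP as the reference, PBE0-D3(BJ)/def2-SVP//B3LYP-D3(BJ)/def2-SVP gives a barrier, counted from the reactant at its lowest located minimum, that is 3.3 kcal/mol higher, in electronic energy in the gas phase. A third functional enters with a basis set of its own: with B3LYP-D3(BJ)/def2-SVP as the reference, ωB97X-D/6-311+G(d,p)//B3LYP-D3(BJ)/def2-SVP gives a barrier, counted from the reactant at its lowest located minimum, that is 8.3 kcal/mol higher, in electronic energy in the gas phase. That third functional also stands on the reference basis set: with B3LYP-D3(BJ)/def2-SVP as the reference, ωB97X-D/def2-SVP//B3LYP-D3(BJ)/def2-SVP gives a barrier, counted from the reactant at its lowest located minimum, that is 5.9 kcal/mol higher, in electronic energy in the gas phase.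

Now the barriers themselves, in the same order of levels, with the reference level at the head. The barrier in electronic energy above the reactant at its lowest located minimum in the gas phase, always with the saddle point and the minima on both sides as optimised at B3LYP-D3(BJ)/def2-SVP, comes to 12.7 kcal/mol at B3LYP-D3(BJ)/def2-SVP, 14.6 kcal/mol at B3LYP-D3(BJ)/6-31G(d), 19.3 kcal/mol at B3LYP-D3(BJ)/def2-TZVP, 16.0 kcal/mol at PBE0-D3(BJ)/def2-SVP, 21.0 kcal/mol at ωB97X-D/6-311+G(d,p) and 18.6 kcal/mol at ωB97X-D/def2-SVP.

What about the step as a whole, product against reactant? The reference level gives a reaction energy of -10.1 kcal/mol in electronic energy between the reactant and the product, each at its lowest located minimum at B3LYP-D3(BJ)/def2-SVP in the gas phase. The first change of basis set comes with a reaction energy of -7.5 kcal/mol in electronic energy between the reactant and the product, each at its lowest located minimum at B3LYP-D3(BJ)/6-31G(d)//B3LYP-D3(BJ)/def2-SVP in the gas phase. The second change of basis set comes with a reaction energy of 3.0 kcal/mol in electronic energy between the reactant and the product, each at its lowest located minimum at B3LYP-D3(BJ)/def2-TZVP//B3LYP-D3(BJ)/def2-SVP in the gas phase. The second functional, on the reference basis set, shows a reaction energy of -8.6 kcal/mol in electronic energy between the reactant and the product, each at its lowest located minimum at PBE0-D3(BJ)/def2-SVP//B3LYP-D3(BJ)/def2-SVP in the gas phase. The third functional, with its own basis set, has a reaction energy of -5.9 kcal/mol in electronic energy between the reactant and the product, each at its lowest located minimum at ωB97X-D/6-311+G(d,p)//B3LYP-D3(BJ)/def2-SVP in the gas phase. On the reference basis set, that third functional has a reaction energy of -11.0 kcal/mol in electronic energy between the reactant and the product, each at its lowest located minimum at ωB97X-D/def2-SVP//B3LYP-D3(BJ)/def2-SVP in the gas phase. Outside that comparison, ωB97M-V/def2-TZVP, which benchmarks usually find more accurate, gives this step a barrier of 24.9 kcal/mol and a reaction energy of +1.0 kcal/mol on the same geometries. In solution an allylic sulfoxide is as a rule more stable than its sulfenate, so that rearrangement usually runs slightly uphill.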